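Let us stand at the reactant end of the path and put the whole step on the board: `CCO[C:8]([CH-:6][N+:10](C)=[CH2:2])=[C:5](C)[CH3:1]>>CCO/[C:8](=[CH:6]/[N:10](C)[CH3:2])[C:5](C)=[CH2:1]`. As drawn, from left to right, this step is a [1,6] shift of hydrogen from a methyl group, cis to the dipole on the far carbon of the vinyl group, to the methylene end of a vinyl azomethine ylide, giving an N-methyl-1-aminodiene.

Now we read the left-hand side atom by atom. N10 carries the positive formal charge and a methyl group, and a double bond joins it to C2, the methylene end. C6 carries the negative formal charge, one hydrogen, and single bonds to N10 and C8. C8 holds the ethoxy group and a double bond to C5. C5 holds two methyl groups, and one of them is C1, the carbon that carries H1. The chain from C1 to C2 runs through C5, C8, C6 and N10: six atoms, counted with both ends.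

Then the right-hand side. As drawn, H1-C1 breaks and H1-C2 forms, so C2 becomes a methyl group on N10 and C1 becomes a methylene end on C5. The drawing moves the double bonds as well: C1-C5 rises to a double bond, C8-C6 rises to a double bond, C5-C8 drops to a single bond, and N10-C2 drops to a single bond. Both formal charges are gone on the right.

To speak of energies and bonds along the way, we fix our terms. Unless something else is named, barriers are counted from the minimum at the reactant end of the path and given in electronic energy, in the gas phase, at B3LYP-D3(BJ)/def2-SVP. Charges are IAO charges and bond orders are Wiberg bond orders in the IAO basis.

Our eye goes to H1 and its two partners, C1 and C2: once 3% of the stretch of the path in which the bonds change lies behind, the electronic energy at B3LYP-D3(BJ)/def2-SVP in the gas phase has come to 1.0 kcal/mol above the minimum at the reactant end of the path; H1-C2 measures 1.96 Å (bond order 0.10), H1-C1 measures 1.13 Å (0.85).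

Where on the way do we meet the transition state? The transition state lies at 45% of the stretch of the path in which the bonds change.

How high does it stand? The calculation gives a barrier of 3.9 kcal/mol at B3LYP-D3(BJ)/def2-SVP in the gas phase, in electronic energy, above the minimum at the reactant end of the path. Beside it we write a barrier of 7.2 kcal/mol at ωB97M-V/def2-TZVP//B3LYP-D3(BJ)/def2-SVP in the gas phase, in electronic energy, above the minimum at the reactant end of the path.

How far have the bond changes come at that saddle point? Judged by how far the bond changes have come at the transition state, 36% on average (under 40% early, over 60% late), the transition state is early; the per cent of the stretch says where it lies on the way, which is another measure. Along the path the bonds change in one stage.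

We return to H1 and its two partners, C2 and C1: once 96% of the stretch of the path in which the bonds change lies behind, the electronic energy at B3LYP-D3(BJ)/def2-SVP in the gas phase has come to 14.4 kcal/mol below the minimum at the reactant end of the path; H1-C2 measures 1.11 Å (bond order 0.88), H1-C1 measures 1.95 Å (0.06).

From the point at 96% of that stretch the energy has 6.9 kcal/mol yet to fall to the minimum at the product end of the path. For the step as a whole we write a reaction energy of -21.3 kcal/mol at B3LYP-D3(BJ)/def2-SVP in the gas phase, in electronic energy, between the minima at the two ends of the path.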